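In `[CH2:6]=[CH:5]c1ccco1` the vinyl group C5-C6 hangs on a furan ring through C5, next to the ring oxygen, while C6 is a plain methylene end. In the peracid `C[C:10](=[O:8])[O:7][OH:1]` the outer oxygen O1 carries H1 and is joined through O7 to the acid carbon C10, which bears a methyl group and the carbonyl oxygen O8. To reach `c1coc([C@@H:5]2[CH2:6][O:1]2)c1` and `C[C:10](=[O:7])[OH:8]`, C6-O1 and C5-O1 form, O1-O7 breaks, and H1 leaves O1 for O8.

The forecaster pictured all of this in a single cyclic arrangement, and it reasoned that no charged intermediate would be needed. The forecaster argued that the ring oxygen would push electron density into the vinyl group, so an electrophilic oxygen donor should find an easier climb here than on a plain olefin. The price was expected to be some lost conjugation between vinyl group and ring. For the energy balance the forecaster reasoned that two new carbon-oxygen bonds should outweigh a pi bond and a weak oxygen-oxygen bond.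

Before any energy, the convention: the level is ωB97M-V/def2-TZVP//B3LYP-D3(BJ)/def2-SVP in the gas phase and the energies are given in electronic energy, unless something else is named; a barrier is counted from the separated molecules. The saddle point then comes out with a barrier of 24.3 kcal/mol in electronic energy above the separated molecules at ωB97M-V/def2-TZVP//B3LYP-D3(BJ)/def2-SVP in the gas phase. On this height, the blind forecast of 13.0 kcal/mol for the barrier in electronic energy above the separated molecules at ωB97M-V/def2-TZVP//B3LYP-D3(BJ)/def2-SVP in the gas phase came out 11.3 kcal/mol too low. For the balance of the two sides the calculation finds a -45.5 kcal/mol reaction energy in electronic energy between the separate, relaxed molecules of the two sides at ωB97M-V/def2-TZVP//B3LYP-D3(BJ)/def2-SVP in the gas phase. The blind forecast of -48.0 kcal/mol for the reaction energy in electronic energy between the separate, relaxed molecules of the two sides at ωB97M-V/def2-TZVP//B3LYP-D3(BJ)/def2-SVP in the gas phase came out 2.5 kcal/mol too low.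

The same saddle point can be quoted in other kinds of energy. As a start, going from electronic energy to electronic energy with zero-point energy at B3LYP-D3(BJ)/def2-SVP in the gas phase moves the barrier, counted from the separated molecules, by 0.0 kcal/mol, which counts as about the same. Likewise, going from electronic energy to enthalpy at B3LYP-D3(BJ)/def2-SVP in the gas phase moves the barrier, counted from the separated molecules, by 0.0 kcal/mol, which counts as about the same. The free energy is another matter: going from electronic energy to free energy (harmonic, 1 atm) at B3LYP-D3(BJ)/def2-SVP in the gas phase raises the barrier, counted from the separated molecules, by 10.9 kcal/mol. That gives a barrier of 35.2 kcal/mol in free energy (harmonic, 1 atm) above the separated molecules at ωB97M-V/def2-TZVP//B3LYP-D3(BJ)/def2-SVP in the gas phase. The treatment of low modes after Grimme places each vibration's entropy between that of a harmonic oscillator and that of a free rotor, closer to the rotor the softer the vibration, while zero-point energy and enthalpy stay harmonic. With it the step has a barrier of 36.6 kcal/mol in free energy (low modes after Grimme, 1 atm) above the separated molecules at ωB97M-V/def2-TZVP//B3LYP-D3(BJ)/def2-SVP in the gas phase. Changing the standard state as well leaves a barrier of 34.7 kcal/mol in free energy (low modes after Grimme, 1 M) above the separated molecules at ωB97M-V/def2-TZVP//B3LYP-D3(BJ)/def2-SVP in the gas phase.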